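Let us start with what you can read off the drawing. Here is the ethoxy member as a reaction: `C=C/[CH:3]=[N+:9](/C)[O-:8].CCOC[C:7]#[CH:5]>>C=C[C@H:3]1[N:9](C)[O:8][CH:5]=[C:7]1COCC`. On the left stands the nitrone `C=C/[CH:3]=[N+:9](/C)[O-:8]`. Its carbon C3 carries a vinyl group and one hydrogen, its nitrogen N9 carries a methyl group, and its oxygen O8 carries the formal negative charge. Beside it stands the terminal alkyne `CCOC[C:7]#[CH:5]`. C5 is the end of the triple bond and carries a hydrogen, while C7 is the inner carbon and carries a methylene. What must happen? C3-C7 forms and O8-C5 forms, so a five-membered ring closes through C3, N9, O8, C5 and C7. The product is `C=C[C@@H]1C(COCC)=CON1C`.

Now the change. The second member keeps the nitrone, with its vinyl group on C3, and swaps only the alkyne partner, to `CCOC(=O)C[C:7]#[CH:5]`. Where does the varied group sit? On the methylene: ethoxy in the first member, ethoxycarbonyl in the second. That methylene is bonded to C7, so the varied group stands one saturated carbon away from a reacting atom.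

What would you expect from that alone? The forecaster reasoned that each group could reach C7 only through the saturated methylene. It reasoned that a group drawing electron density from the triple bond should lower the barrier a little. The forecaster judged the ester group to be the stronger acceptor of the two. It expected that pull to be weak across a methylene. The forecaster concluded that the two barriers would come out about the same, with the ethoxycarbonyl member a little lower.

Unless something else is named, an energy here is an electronic energy at ωB97M-V/def2-TZVP on geometries from B3LYP-D3(BJ)/def2-SVP in the gas phase and a barrier is counted from the separated molecules. The blind forecast that the two barriers would come out about the same does not hold: the barrier in electronic energy above the separated molecules at ωB97M-V/def2-TZVP//B3LYP-D3(BJ)/def2-SVP in the gas phase for the ethoxy member, 13.4 kcal/mol, is higher than that for the ethoxycarbonyl member, 11.8 kcal/mol. On the size of the gap, the blind forecast of 0.6 kcal/mol for the gap between the two barriers in electronic energy above the separated molecules at ωB97M-V/def2-TZVP//B3LYP-D3(BJ)/def2-SVP in the gas phase came out 1.0 kcal/mol too small. Going from the ethoxy group to the ethoxycarbonyl group on that methylene, the barrier in electronic energy above the separated molecules at ωB97M-V/def2-TZVP//B3LYP-D3(BJ)/def2-SVP in the gas phase of the ethoxycarbonyl member lies 1.6 kcal/mol below that of the ethoxy member.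

Now look inside the two transition states. The bond orders are of Wiberg's kind, in the IAO basis and the charges are IAO charges, at B3LYP-D3(BJ)/def2-SVP. The methylene stands on C7. The bond to ask about is therefore C3-C7, and beside it O8-C5. How do those two compare within each member? At the transition state of the ethoxy member, O8-C5 and C3-C7 are about equally far along, and O8-C5 and C3-C7 are about equally far along at the transition state of the ethoxycarbonyl member. And where on the path do these saddle points stand? In the calculation, the transition state is early in both members. The two members are about the same in the mean share of their change in bond order that the two forming bonds have made, the charge on C3, the charge on O8, the charge on C5 and the synchronicity, all at the transition state.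

What differs, then? Look at C7 itself, the carbon that carries the methylene. The charge on C7 at the transition state of the ethoxycarbonyl member, -0.09 e, is more positive than that at the transition state of the ethoxy member, -0.12 e.

Where does the step end? Each member arrives at its ring, and the ethoxycarbonyl member's product is `C=C[C@H]1C(CC(=O)OCC)=CON1C`. The reaction energy in electronic energy between the separate, relaxed molecules of the two sides at ωB97M-V/def2-TZVP//B3LYP-D3(BJ)/def2-SVP in the gas phase for the ethoxycarbonyl member, -47.6 kcal/mol, is lower than that for the ethoxy member, -46.4 kcal/mol.

And what of the level used for the geometries? The barrier in electronic energy above the separated molecules at B3LYP-D3(BJ)/def2-SVP in the gas phase for the ethoxy member, 9.0 kcal/mol, is higher than that for the ethoxycarbonyl member, 7.4 kcal/mol.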